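`CC[C@@:8]1(c2cc(F)cc(F)c2)[CH2:2][C:5](=O)[O:6]1>>CC[C:8](c1cc(F)cc(F)c1)=[CH2:2].O=[C:5]=[O:6]`

`CC[C@@:8]1(C2CC2)[CH2:2][C:5](=O)[O:6]1>>CC[C:8](C1CC1)=[CH2:2].O=[C:5]=[O:6]`

The pair shown is made of two reactions of a single class: from left to right as drawn, a loss of carbon dioxide from a beta-lactone ([2+2] cycloreversion to an alkene) each time.

The one change between the two structures is the group on C8: the 3,5-difluorophenyl member carries a 3,5-difluorophenyl ring there, and the cyclopropyl member carries a cyclopropyl ring. On the left-hand side of each reaction stands one molecule, a beta-lactone with a four-membered ring. The ring atoms are C8, C2, C5 and O6, and C5 also carries a carbonyl oxygen outside the ring. On the right-hand side stand two molecules: carbon dioxide, made up of C5, O6 and the carbonyl oxygen, and an alkene whose double bond joins C8 and C2. The bond changes are the same for both members. The single bonds C2-C5 and C8-O6 are gone on the right-hand side. C2-C8, a single bond in the ring, is a double bond there, with C2 as a methylene end. C5-O6, also a single bond in the ring, is a carbon-oxygen double bond in carbon dioxide. The varied group sits directly on C8, an atom whose bonds change, on each side of the reaction. In the beta-lactone, C8 holds the group along with its bonds to O6 and C2. In the alkene, the group is on C8, a carbon of the double bond. Carbon dioxide holds no part of the group.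

Which member has the lower, that is the more negative, reaction energy is said only for differences above 1.0 kcal/mol; what is compared throughout is the electronic reaction energy in the gas phase; structures are not part of the comparison: reactants and products are those optimised at B3LYP-D3(BJ)/def2-SVP for both levels; right-hand side less left-hand side, taken between the separate, relaxed molecules of the two sides: that is either member's reaction energy.

At B3LYP-D3(BJ)/def2-SVP, -7.7 kcal/mol is computed as the reaction energy of the 3,5-difluorophenyl member, -4.7 kcal/mol as that of the cyclopropyl member; the 3,5-difluorophenyl member's reaction energy is the lower of the two, by 3.0 kcal/mol.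

At B3LYP-D3(BJ)/def2-TZVP the 3,5-difluorophenyl member shows a reaction energy of -13.8 kcal/mol, the cyclopropyl member one of -11.0 kcal/mol; the 3,5-difluorophenyl member's reaction energy is the lower of the two, by 2.8 kcal/mol.

The difference, the cyclopropyl member's reaction energy less the 3,5-difluorophenyl member's, is itself a reaction energy: that of a formal exchange, the cyclopropyl member's reaction run forwards and the 3,5-difluorophenyl member's run backwards.

The shifts from B3LYP-D3(BJ)/def2-SVP to B3LYP-D3(BJ)/def2-TZVP are -6.1 kcal/mol (the 3,5-difluorophenyl member) and -6.3 kcal/mol (the cyclopropyl member); the difference reads +3.0 kcal/mol at B3LYP-D3(BJ)/def2-SVP and +2.8 kcal/mol at B3LYP-D3(BJ)/def2-TZVP and so changes by 0.2 kcal/mol.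

The count for this class covers 196 pairs built from 106 reactions: the median shift of a reaction energy is 5.7 kcal/mol in size, the median change of a difference 0.3 kcal/mol; eight in ten differences change by 0.6 kcal/mol or less; a lower member is named at B3LYP-D3(BJ)/def2-SVP in 140 pairs; at B3LYP-D3(BJ)/def2-TZVP that member stays lower in 133, gives way in none, and the call is too close in 7; this pair was itself counted.

Looking ahead to the next pair of this class, take the difference as it stands at B3LYP-D3(BJ)/def2-SVP and use that value at B3LYP-D3(BJ)/def2-TZVP: eight pairs out of ten stay within 0.6 kcal/mol; the lower member stays the lower in 133 of 140 pairs that can be ranked; the 0.3 kcal/mol of a difference compares with 5.7 kcal/mol for a reaction energy on its own: at least double; the 0.6 kcal/mol reflects how the differences scatter, not how accurate either level is.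

In this pair the difference changes by 0.2 kcal/mol, within the rule's 0.6 kcal/mol; the ranking is the same both times: the 3,5-difluorophenyl member lies lower at B3LYP-D3(BJ)/def2-SVP and at B3LYP-D3(BJ)/def2-TZVP.

How often such an estimate holds was counted on some computed cases of the class; for further cases it may hold less often.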